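Take the bonds that have to change in `C[C:10]([CH3:8])=[CH:9][CH-:3][N+:7]#[C:4]C1CCCC1>>C[C:10](=[CH2:8])/[CH:9]=[CH:3]\[N:7]=[CH:4]\C1CCCC1`: H8-C8 has to break and H8-C4 has to form. The step drawn here, read from left to right, is a [1,6] shift of hydrogen from a methyl group, cis to the dipole on the far carbon of the vinyl group, to the nitrile carbon of a C-vinyl nitrile ylide, giving a 2-azatriene.

Now read what sits around those atoms. C8 is a methyl carbon on C10, and C10 carries a second methyl group. C4 bears a cyclopentyl group and a triple bond to N7. N7 has the formal plus charge, C3 has the formal minus charge, and the drawn product has neither. Follow the chain from C8 through C10, C9, C3 and N7 to C4, and you see the route that H8 has to span. In the same step, C8-C10 rises to a double bond, C9-C3 rises to a double bond, C10-C9 drops to a single bond and C4-N7 drops to a double bond.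

What do you want to ask? Where does H8 stand at the saddle point? Does one of its two bonds run ahead of the other? How high is the climb, and where does the step end?

Start at the ends of the path, where the calculation has H8-C8 measuring 1.11 Å at the reactant end of the path and H8-C4 measuring 1.11 Å at the product end of the path. The optimised saddle point has 1.41 Å for H8-C4 and 1.31 Å for H8-C8 at the transition state. It carries a single imaginary frequency of 1134i cm-1. In that motion, H8-C4 makes up 51% of the stretching of the two forming and breaking bonds in the imaginary mode, and H8-C8 makes up 49% of the stretching of the two forming and breaking bonds in the imaginary mode.

Next come bond orders and charges: bond orders are Wiberg bond orders in the IAO basis and charges are IAO charges, at B3LYP-D3(BJ)/def2-SVP. How far has each bond come? H8-C4 has covered 44% of the way to its product bond order at the transition state, and H8-C8 has covered 45% of the way to its product bond order. H8-C8 and H8-C4 are about equally far along at the transition state. And the chain between them? There you find a bond order of 1.25 for C8-C10 at the transition state, a bond order of 1.31 for C9-C3 and a bond order of 1.51 for C10-C9. The saddle point is central, and along the path the bonds change in one stage.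

What charge does the hydrogen carry on its way? The calculation places 0.13 e on H8 at the reactant end of the path and 0.12 e on H8 at the transition state.

Now, how high is the climb? Here the level is B3LYP-D3(BJ)/def2-TZVP//B3LYP-D3(BJ)/def2-SVP in the gas phase, energies are told in enthalpy and a barrier is measured from the reactant at its lowest located minimum, save where something else is named. For you, the step comes out with a barrier of 11.2 kcal/mol at B3LYP-D3(BJ)/def2-TZVP//B3LYP-D3(BJ)/def2-SVP in the gas phase, in enthalpy, above the reactant at its lowest located minimum. And where does it end? The step closes with a reaction energy of -22.1 kcal/mol at B3LYP-D3(BJ)/def2-TZVP//B3LYP-D3(BJ)/def2-SVP in the gas phase, in enthalpy, between the reactant and the product, each at its lowest located minimum.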